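What has to happen to the bonds in `O=c1o[cH:6][cH:4][cH:8][cH:3]1.O=C1C[C:2](=[CH2:7])C(=O)O1>>O=C1C[C@@:2]2(C(=O)O1)[C@H:6]1OC(=O)[C@H:3]([CH:8]=[CH:4]1)[CH2:7]2`, how high is the barrier of that step, and what margin do I keep on a further reaction of the same class?

C3-C7 and C6-C2 form as new bonds; C7-C2, C3-C8 and C4-C6 each drop to a single bond; C8-C4 rises to a double bond. The step drawn here, read from left to right, is a Diels-Alder reaction of a 2-pyrone with an alkene.

Start with the pyrone, `O=c1o[cH:6][cH:4][cH:8][cH:3]1`. It is a six-membered ring of five carbons and one oxygen. The ring oxygen joins the carbonyl carbon to C6, and the carbonyl carbon is bonded on its other side to C3. Between C3 and C6 stand C8 and C4, and this chain of four carbons is the diene part of the ring: written with localised bonds, C3-C8 and C4-C6 are double and C8-C4 is single. Each of these four carbons bears one hydrogen. At one end of the chain, C3 has the carbonyl carbon as its neighbour; at the other end, C6 has the ring oxygen.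

The alkene, `O=C1C[C:2](=[CH2:7])C(=O)O1`, is a five-membered cyclic anhydride. Its ring holds two carbonyl carbons, the oxygen between them, a methylene group and C2. The double bond C7-C2 stands outside that ring. C7 is a methylene end with two hydrogens. C2 bears no hydrogen: in the ring it is bonded directly to one carbonyl carbon and to the ring methylene group, which leads on to the other carbonyl carbon.

The ends of the two reacting units pair up as C3 with C7 and C6 with C2.

In the product, `O=C1C[C@@:2]2([CH2:7][C@H:3]3[CH:8]=[CH:4][C@@H:6]2OC3=O)C(=O)O1`, a new six-membered carbocycle runs through C2, C6, C4, C8, C3 and C7, and the ring oxygen and its carbonyl group bridge C6 and C3 in a bicyclic skeleton. C2 is now a spiro carbon shared with the intact anhydride ring, C6 bears the oxygen and one hydrogen, and C3 bears the carbonyl carbon and one hydrogen.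

Counted from the separated molecules; in this class two molecules meet at the saddle point; all at B3LYP-D3(BJ)/def2-SVP, geometries and harmonic frequencies too, as ideal gases at 298.15 K and 1 atm each. A Gibbs free energy of activation adds to the electronic barrier the changes in zero-point energy, thermal enthalpy and, times minus the temperature, entropy. The barrier goes from 11.4 kcal/mol in electronic energy to 26.7 kcal/mol in free energy: by +15.3 kcal/mol. By itself the entropy term is +14.5 kcal/mol: two molecules that moved freely are one unit at the saddle point, and that motion is now vibration. Over 34 counted reactions of the class: a median of +15.5 kcal/mol, +14.8 kcal/mol to +16.1 kcal/mol for four in five; here it lies inside that range. Adding 15.5 kcal/mol to the electronic barrier of each of these reactions gave the one in free energy to within 0.7 kcal/mol in at least four cases in five: the margin to keep. Here: 26.9 kcal/mol by the sum, 26.7 kcal/mol by the calculation: 0.2 kcal/mol apart, inside the margin.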